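In `[C-:5]#[N+:9][c:4]1ccc(C(=O)OC)cc1` the methyl ester group sits on the ring carbon para to C4, and C4 itself carries no hydrogen. C4 is bonded to N9, and N9 is bonded to the terminal carbon C5; N9 bears the formal positive charge and C5 the formal negative one. In `COC(=O)c1cc[c:4]([C:5]#[N:9])cc1` the ester group stands where it stood, C5 is attached to C4, and N9 is the terminal atom. C4-C5 is the new bond, and C4-N9 is lost.

As drawn, from left to right, this step is a rearrangement of an isocyanide to a nitrile.

The forecaster pictured the cyanide unit sliding around C4 in a tight shift. It reasoned that the aryl ring should stabilise partial positive character at C4 and that this should ease the shift. The forecaster expected the remote ester group to nudge the barrier up slightly. For the energy of the whole step it argued that a strong carbon-carbon bond would replace a weaker carbon-nitrogen single bond, and that the formal charges would vanish. It concluded that the step should be strongly downhill and that the para substituent should matter only weakly.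

Any figure for the saddle point needs a stated convention, and here energies are given in electronic energy at ωB97M-V/def2-TZVP//B3LYP-D3(BJ)/def2-SVP in the gas phase, unless something else is named, and a barrier is counted from the reactant at its lowest located minimum. On that footing the calculation arrives at a barrier in electronic energy above the reactant at its lowest located minimum at ωB97M-V/def2-TZVP//B3LYP-D3(BJ)/def2-SVP in the gas phase that comes to 37.4 kcal/mol. The blind forecast of 38.0 kcal/mol for the barrier in electronic energy above the reactant at its lowest located minimum at ωB97M-V/def2-TZVP//B3LYP-D3(BJ)/def2-SVP in the gas phase lies 0.6 kcal/mol over the calculated value and counts as a hit. The two ends of the step are separated by a reaction energy in electronic energy between the separate, relaxed molecules of the two sides at ωB97M-V/def2-TZVP//B3LYP-D3(BJ)/def2-SVP in the gas phase that comes to -19.2 kcal/mol. The blind forecast of -24.0 kcal/mol for the reaction energy in electronic energy between the separate, relaxed molecules of the two sides at ωB97M-V/def2-TZVP//B3LYP-D3(BJ)/def2-SVP in the gas phase lies 4.8 kcal/mol under the calculated value.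

The same saddle point carries other numbers once the kind of energy changes. The zero-point term comes in with a barrier in electronic energy with zero-point energy above the reactant at its lowest located minimum at ωB97M-V/def2-TZVP//B3LYP-D3(BJ)/def2-SVP in the gas phase that comes to 35.8 kcal/mol. Enthalpy gives a barrier in enthalpy above the reactant at its lowest located minimum at ωB97M-V/def2-TZVP//B3LYP-D3(BJ)/def2-SVP in the gas phase that comes to 35.6 kcal/mol. The free energy of activation is the difference in Gibbs free energy between the saddle point and the reactant, the quantity that enters a rate through transition state theory. Here the calculation reaches a barrier in free energy (harmonic, 1 atm) above the reactant at its lowest located minimum at ωB97M-V/def2-TZVP//B3LYP-D3(BJ)/def2-SVP in the gas phase that comes to 36.0 kcal/mol. Going from electronic energy to free energy (harmonic, 1 atm) at B3LYP-D3(BJ)/def2-SVP in the gas phase lowers the barrier, counted from the reactant at its lowest located minimum, by 1.4 kcal/mol. A separate treatment of the low modes yields a barrier in free energy (low modes after Grimme, 1 atm) above the reactant at its lowest located minimum at ωB97M-V/def2-TZVP//B3LYP-D3(BJ)/def2-SVP in the gas phase that comes to 35.9 kcal/mol. A change of standard state brings a barrier in free energy (harmonic, 1 M) above the reactant at its lowest located minimum at ωB97M-V/def2-TZVP//B3LYP-D3(BJ)/def2-SVP in the gas phase that comes to 36.0 kcal/mol. With both choices made, the figure is a barrier in free energy (low modes after Grimme, 1 M) above the reactant at its lowest located minimum at ωB97M-V/def2-TZVP//B3LYP-D3(BJ)/def2-SVP in the gas phase that comes to 35.9 kcal/mol.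

The structures themselves can also stay fixed while the method of evaluating their energies changes. Keeping the structures of the saddle point and of the minima on both sides as B3LYP-D3(BJ)/def2-SVP gave them, the barrier in electronic energy above the reactant at its lowest located minimum in the gas phase is 42.4 kcal/mol at B3LYP-D3(BJ)/def2-SVP, 39.3 kcal/mol at B3LYP-D3(BJ)/6-31G(d), 38.2 kcal/mol at M06-2X/def2-TZVP, 39.2 kcal/mol at ωB97X-D/def2-TZVP and 37.4 kcal/mol at ωB97M-V/def2-TZVP. Pair by pair, set against B3LYP-D3(BJ)/def2-SVP, B3LYP-D3(BJ)/6-31G(d)//B3LYP-D3(BJ)/def2-SVP lowers the barrier, counted from the reactant at its lowest located minimum, by 3.1 kcal/mol, both in electronic energy in the gas phase. Likewise, set against B3LYP-D3(BJ)/def2-SVP, M06-2X/def2-TZVP//B3LYP-D3(BJ)/def2-SVP lowers the barrier, counted from the reactant at its lowest located minimum, by 4.2 kcal/mol, both in electronic energy in the gas phase. The remaining pair completes the comparison: set against B3LYP-D3(BJ)/def2-SVP, ωB97X-D/def2-TZVP//B3LYP-D3(BJ)/def2-SVP lowers the barrier, counted from the reactant at its lowest located minimum, by 3.3 kcal/mol, both in electronic energy in the gas phase.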